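`C[C@H:1]1[O:8][C@H:5]1CO`

Bonds to track: C1-H5, C5-H5, C1-C5 and O8-C5, all in the one step `C[C@H:1]1[O:8][C@H:5]1CO>>C[CH2:1][O+:8]=[C-:5]CO`. What is called its class here: steps of two public data sets, computed anew, whose bonds form, break and change in order between the same elements and in the same pattern as this one's.

One molecule goes in, one comes out, and the atoms are the same on both sides of the arrow. Note to self: read the labels carefully here, because the two carbons look alike at a glance. The reactant is an epoxide, with a ring of three atoms, C1, C5 and O8, and no formal charge anywhere. C1 carries a methyl group and one unnamed hydrogen. C5 carries a hydroxymethyl group and H5. Both ring carbons are drawn with defined stereochemistry. The methyl group and the hydroxymethyl group are unlabelled, and each appears intact in the product.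

Now the changes. C1-H5 forms and C5-H5 breaks, so H5 ends up on the other ring carbon. C1-C5 breaks as well, and the epoxide ring opens. O8 stays bonded to both carbons, and O8-C5 rises to a double bond. At the saddle point, three of the four named atoms form a ring, and a bond that changes lies outside it.

The product is open-chain. C1 now bears two hydrogens, the former H5 being one of them, and with its methyl group it makes up an ethyl group on O8. O8 bears a formal positive charge. C5 bears a formal negative charge and is bonded to O8 and the hydroxymethyl group alone.

Barriers from the minimum at the reactant end of the path, in electronic energy, in the gas phase, on geometries optimised at B3LYP-D3(BJ)/def2-SVP. 76.3 kcal/mol at M06-2X/def2-TZVP, 74.9 kcal/mol at ωB97M-V/def2-TZVP: this step's barrier moves by -1.4 kcal/mol between the two. The 223 steps of its class computed alike show -0.8 kcal/mol in the median for that change, eight of ten between -2.2 kcal/mol and -0.2 kcal/mol: this step lies inside that span. The barrier at M06-2X/def2-TZVP with the class's median added came within 1.4 kcal/mol of the barrier at ωB97M-V/def2-TZVP in eight of ten or more of these steps: allow for as much on a next step of the class. For this step too the sum came within the allowance: 75.5 kcal/mol, 0.6 kcal/mol from its barrier at ωB97M-V/def2-TZVP; with nothing added the two barriers lie 1.4 kcal/mol apart; this step is itself among the 223 steps counted.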